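The reaction as drawn is `N=[C:3]=[CH:2][CH3:4]>>[H]/N=[CH:3]\[CH:2]=[CH2:4]`: a methyl group, C4 with H4 among its three hydrogens, sits on C2, which carries one hydrogen of its own, and a nitrogen with one hydrogen sits on C3. What changes in this step is this: a carbon-hydrogen bond forms, a carbon-hydrogen bond breaks, a carbon-carbon single bond becomes a double bond and a carbon-carbon double bond becomes a single bond; the class of this step holds steps that start from one molecule, taken from a public data set and computed anew, that share one pattern of such changes with it. Of a structure only the changing bonds, and which of them have an atom in common, decide on membership; 8 non-hydrogen atoms is the largest member's size.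

The reactant `[CH3:4][CH:2]=[C:3]=N` is a ketenimine, a chain of three carbons ending in nitrogen, with C3 standing between two double bonds, one to C2 and one to the nitrogen. C3 carries no hydrogen at all, and C4 is the one saturated carbon in the molecule. H4 shifts from C4 to C3, the two carbons on either side of C2: the C4-H4 bond breaks and the C3-H4 bond forms. In the carbon chain, C3-C2 drops to a single bond and C2-C4 rises to a double bond. At the saddle point the reacting atoms C3, C2, C4 and H4 form a ring of four atoms. The product `[H]/N=[CH:3]\[CH:2]=[CH2:4]` is an imine with a vinyl group on its carbon: C3 now bears a hydrogen, and C4 has become a methylene end.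

Barriers from the minimum at the reactant end of the path, in electronic energy, in the gas phase, on geometries optimised at B3LYP-D3(BJ)/def2-SVP. From M06-2X/def2-TZVP to ωB97M-V/def2-TZVP this step's barrier goes from 80.3 kcal/mol to 79.2 kcal/mol: by -1.1 kcal/mol. Among the 194 steps of its class computed alike the median move is -1.3 kcal/mol; between -1.9 kcal/mol and -0.7 kcal/mol lie eight of ten: this step lies inside that span. To estimate the barrier at ωB97M-V/def2-TZVP of a next step computed alike, take its barrier at M06-2X/def2-TZVP, add the median of the class and keep 0.6 kcal/mol as allowance; eight of ten or more of the counted steps lay inside. Left as it stands, this step's 80.3 kcal/mol at M06-2X/def2-TZVP lies 1.1 kcal/mol from its barrier at ωB97M-V/def2-TZVP; the class's median added gives a sum of 79.0 kcal/mol, 0.2 kcal/mol away: within the allowance. This step is one of the 194 steps counted.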